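What sits at the atoms that react in this step, and which bonds change?

Take the step as drawn: `C1CC(C[CH2:8][N+:4]#[C-:9])C1>>C1CC(C[CH2:8][C:9]#[N:4])C1`.

The step drawn here, read from left to right, is a rearrangement of an isocyanide to a nitrile.

On the left, C8 is a methylene carbon with two hydrogens. It is bonded on one side to N4 and on the other to a second methylene group, and that group is attached to a cyclobutane ring. N4 carries a formal positive charge and is triple-bonded to C9. C9 carries a formal negative charge and stands at the end of the chain, with N4 as its one neighbour. On the right stands a nitrile with no formal charges. There C9 has C8 as a neighbour, and N4 is the end atom, bonded to C9 alone. The C8-C9 bond is new on the product side. The C8-N4 bond is gone.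

The energies are electronic, in the gas phase; by reaction energy is meant the difference between the reactant and the product, each at its lowest located minimum; both levels are run on one set of geometries, from B3LYP-D3(BJ)/def2-SVP.

From B3LYP-D3(BJ)/def2-SVP to B3LYP-D3(BJ)/def2-TZVP this step's reaction energy goes from -20.0 kcal/mol to -21.4 kcal/mol; the shift is -1.4 kcal/mol.

Among the 192 steps counted for this class, shifts run from -1.7 kcal/mol to -1.3 kcal/mol in eight cases of ten, with a median of -1.6 kcal/mol; this step, one of those counted, lies inside that span.

As to a further step of the class, take 1.6 kcal/mol off the value at B3LYP-D3(BJ)/def2-SVP, and the result estimates that step's reaction energy at B3LYP-D3(BJ)/def2-TZVP, allowing 0.3 kcal/mol (how far that span reaches from its median); the margin tells how well the one level can stand in for the other in this class, not how accurate either is.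

Applied to this step, the rule turns -20.0 kcal/mol into -21.6 kcal/mol (less 1.6 kcal/mol), where B3LYP-D3(BJ)/def2-TZVP gives -21.4 kcal/mol; the difference, 0.2 kcal/mol, is inside the margin.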